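Two carbonyl groups stand at the reacting atoms of `C[C:1](C[C@@H:4](C)[C:6](N)=O)=[O:3]>>C[C@@:1]1([O:3][C:6](N)=O)C[C@H:4]1C`: a ketone whose carbon C1 carries O3 and a methyl group, and a primary amide whose carbon C6 is bonded to C4.

The bonds that change in this step: a carbon-carbon bond forms, a carbon-oxygen bond forms, a carbon-carbon bond breaks and a carbon-oxygen double bond becomes a single bond; the members of its class, steps that start from one molecule, drawn from two public data sets and recomputed here, share this pattern. The sorting looks at the changing bonds and at which of them share an atom, at nothing beyond in the molecule; the members hold up to 10 non-hydrogen atoms.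

In the reactant a single methylene group links C1 to C4. C4 is a stereocentre that carries a methyl group, a hydrogen and C6, and C6 bears its own carbonyl oxygen and an amino group. O3 is the ketone oxygen, bonded to C1 alone, and four bonds separate it from C6 along the chain. In this step C4-C6 breaks and C4-C1 forms, while C6-O3 forms and C1-O3 drops to a single bond. At the saddle point the reacting atoms C1, O3, C6 and C4 form a ring of four atoms. New in the product is a cyclopropane ring made up of C1, the methylene carbon and C4. C1 now bears a methyl group and O3 besides its two ring bonds, C4 bears a methyl group and a hydrogen, and O3 joins C1 to C6, the carbon of a carbamate group.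

Counted from the minimum at the reactant end of the path: electronic energies, gas phase, geometries from B3LYP-D3(BJ)/def2-SVP throughout.

The barrier of this step: 88.9 kcal/mol at B3LYP-D3(BJ)/def2-SVP; 87.0 kcal/mol at ωB97M-V/def2-TZVP; the move, -1.9 kcal/mol. Eight of ten of the 119 steps of its class computed alike show a move between -3.0 kcal/mol and +3.2 kcal/mol, with a median of -0.3 kcal/mol: this step lies inside that span. A small median move, -0.3 kcal/mol: the allowance is what to mind; for a next step computed alike expect the barrier at ωB97M-V/def2-TZVP within 3.5 kcal/mol of its barrier at B3LYP-D3(BJ)/def2-SVP plus the class's median: in the class itself that held for eight of ten or more of the steps. Taken as it is, this step's barrier at B3LYP-D3(BJ)/def2-SVP misses the one at ωB97M-V/def2-TZVP by 1.9 kcal/mol; with the median added the sum reads 88.6 kcal/mol and misses by 1.6 kcal/mol: within the allowance. This step is itself among the 119 steps counted.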